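`CC(C)[C:3]1=[CH:9][C:6](=O)[C@@H:1]1[Si](C)(C)C`

Let us start with the drawing. We have a four-membered ring with a ketone carbon, C6. Its ring neighbour C1 carries a trimethylsilyl group and one hydrogen. C3, joined to C1, carries an isopropyl group. C9 carries one hydrogen, is double-bonded to C3 and single-bonded to C6. We write the step out in full: `CC(C)[C:3]1=[CH:9][C:6](=O)[C@@H:1]1[Si](C)(C)C>>CC(C)/[C:3]([CH:9]=[C:6]=O)=[CH:1]/[Si](C)(C)C`.

The step drawn here, read from left to right, is an electrocyclic ring opening of a cyclobutenone to a vinylketene.

Reading the two sides against each other, we see that C6-C1 breaks. C6-C9 rises to a double bond, and C3-C1 rises to a double bond as well, while C9-C3 drops to a single bond. The saddle point and the minima on both sides were optimised at B3LYP-D3(BJ)/def2-SVP, and every other level we use is a single point on those structures.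

Two questions go on the board. How high is the barrier to breaking C6-C1, and how far does that number differ from level to level? And what separates the two ends of the step at each level?

We fix our convention now. What follows is electronic energy at B3LYP-D3(BJ)/def2-SVP in the gas phase wherever nothing else is named, with each barrier counted from the reactant at its lowest located minimum.

We write the shifts down before the barriers themselves. As our opening entry, going from B3LYP-D3(BJ)/def2-SVP to M06-2X/6-31G(d)//B3LYP-D3(BJ)/def2-SVP, in electronic energy in the gas phase, raises the barrier, counted from the reactant at its lowest located minimum, by 3.8 kcal/mol. With the basis set changed, going from B3LYP-D3(BJ)/def2-SVP to M06-2X/def2-TZVP//B3LYP-D3(BJ)/def2-SVP, in electronic energy in the gas phase, raises the barrier, counted from the reactant at its lowest located minimum, by 2.2 kcal/mol. For the third single point, going from B3LYP-D3(BJ)/def2-SVP to PBE0-D3(BJ)/def2-TZVP//B3LYP-D3(BJ)/def2-SVP, in electronic energy in the gas phase, raises the barrier, counted from the reactant at its lowest located minimum, by 1.5 kcal/mol.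

Which barriers stand on the board, then? Written out level by level, the barrier in electronic energy above the reactant at its lowest located minimum in the gas phase, always with the saddle point and the minima on both sides as optimised at B3LYP-D3(BJ)/def2-SVP, comes to 22.4 kcal/mol at B3LYP-D3(BJ)/def2-SVP, 26.2 kcal/mol at M06-2X/6-31G(d), 24.5 kcal/mol at M06-2X/def2-TZVP and 23.9 kcal/mol at PBE0-D3(BJ)/def2-TZVP.

That leaves the two ends of the step, the reactant `CC(C)C1=CC(=O)[C@@H]1[Si](C)(C)C` and the product `CC(C)/C(C=C=O)=C/[Si](C)(C)C`. The entry for the level of the optimisation is a 1.0 kcal/mol reaction energy in electronic energy between the separate, relaxed molecules of the two sides at B3LYP-D3(BJ)/def2-SVP in the gas phase. Our opening single point gives a 3.8 kcal/mol reaction energy in electronic energy between the separate, relaxed molecules of the two sides at M06-2X/6-31G(d)//B3LYP-D3(BJ)/def2-SVP in the gas phase. The second single point brings a 1.0 kcal/mol reaction energy in electronic energy between the separate, relaxed molecules of the two sides at M06-2X/def2-TZVP//B3LYP-D3(BJ)/def2-SVP in the gas phase. For the third, the entry is a 3.9 kcal/mol reaction energy in electronic energy between the separate, relaxed molecules of the two sides at PBE0-D3(BJ)/def2-TZVP//B3LYP-D3(BJ)/def2-SVP in the gas phase.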